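Which bonds have to be made and which broken, and between which labelled atoms? Lay the reaction out in front of you: `COC(=O)[C:1]1=[CH:7][C@H:8]2[C:2](=O)[O:5][C@@H:11]1[C:10](C1CC1)=[CH:9]2>>COC(=O)[c:1]1[cH:7][cH:8][cH:9][c:10](C2CC2)[cH:11]1.O=[C:2]=[O:5]`. The step drawn here, read from left to right, is a retro-Diels-Alder loss of carbon dioxide from the bicyclic adduct of a 2-pyrone and an alkyne. Two bonds must break, C8-C2 and C11-O5, and the drawing marks none to form. What are you looking at on the left? You have a six-membered carbon ring, C1, C7, C8, C9, C10 and C11, spanned between C8 and C11 by a lactone bridge: C8 carries the carbonyl carbon C2, C2 carries the bridging oxygen O5, and O5 is attached to C11. C8 and C11 are the two bridgeheads, each with one hydrogen. Two carbon-carbon double bonds stand in the ring, one joining C1 to C7 and one joining C9 to C10. What sits on those carbons? C1 bears the methyl ester group, C10 bears the cyclopropyl group, and C7 and C9 bear one hydrogen each. Notice that C11 stands between the two substituted carbons, bonded to both C1 and C10. And on the right? You now have two molecules. The bridge departs as carbon dioxide, in which O5-C2 rises to a double bond. What is new in the other molecule is the benzene ring, where C8 and C11 now bear one hydrogen each as their sole substituent. Geometries from B3LYP-D3(BJ)/def2-SVP; on them electronic energies in the gas phase, barriers from the reactant at its lowest located minimum. At M06-2X/def2-TZVP this step's barrier is 21.4 kcal/mol, at ωB97M-V/def2-TZVP 21.0 kcal/mol: a move by -0.4 kcal/mol. Of its class 357 steps are computed alike: for them that move has a median of -0.4 kcal/mol, and eight of ten lie between -0.7 kcal/mol and -0.1 kcal/mol: this step lies inside that span. For a next step of this class computed alike, add the class's median to its barrier at M06-2X/def2-TZVP and allow 0.3 kcal/mol either way for the barrier at ωB97M-V/def2-TZVP: eight of ten or more of the counted steps lay inside. Two distances for this step: 0.4 kcal/mol between its barriers at M06-2X/def2-TZVP and at ωB97M-V/def2-TZVP as they stand, 0.0 kcal/mol once the median is added (21.0 kcal/mol): the latter is within the allowance. This step is one of the 357 steps counted.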